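Study notes, reading the groups off the drawing, `CC(C)/[CH:7]=[S+:3]/[O-:1].CC(=O)[C:4](C)=[CH2:5]>>CC(=O)[C@:4]1(C)[O:1][S:3][C@@H:7](C(C)C)[CH2:5]1`: C7 carries an isopropyl group and a hydrogen, C5 is a methylene end, and C4 carries a methyl group and an acetyl group. As drawn, from left to right, this step is a 1,3-dipolar cycloaddition of a sulfine (a thiocarbonyl oxide) to an alkene. This sulfine has two forms, and this step starts from the one with the larger group on carbon across from the oxygen; its barrier and reaction energy count from that form alone.

In the sulfine `CC(C)/[CH:7]=[S+:3]/[O-:1]`, C7 is double-bonded to S3, S3 carries a formal plus charge and O1 a formal minus charge. The alkene `[CH2:5]=[C:4](C)C(C)=O` has its double bond between C4 and C5, and the carbonyl carbon of the acetyl group is attached directly to C4. Two bonds form: C7-C5 joins the sulfine carbon to the methylene end, and O1-C4 joins the sulfine oxygen to the alkene carbon that bears the acetyl group. C5-C4 drops to a single bond, and C7-S3 drops to a single bond. In the product `CC(=O)[C@@:4]1(C)[CH2:5][C@H:7](C(C)C)[S:3][O:1]1`, O1, S3, C7, C5 and C4 make up a five-membered ring, and S3 and O1 carry no formal charge. C4 and C7 are both stereocentres in the product as drawn, with C5 as the ring methylene between them.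

Every barrier is taken from the separated molecules; nothing was optimised in a solvent model: the gas-phase geometries are kept, and the energy in such a model is computed on them as they are; one level serves throughout, B3LYP-D3(BJ)/def2-SVP, and the energies are electronic. This step's numbers are for its exo transition state. This step's barrier stands at 2.1 kcal/mol in the gas phase and at 4.6 kcal/mol in a conductor-like polarizable continuum model of acetonitrile, a shift of +2.5 kcal/mol with the change of medium. Among the steps counted for the class, 492 in all, the median shift of the barrier is +2.5 kcal/mol; eight of ten lie between +1.2 kcal/mol and +3.6 kcal/mol; this step belongs to those counted and lies within that span. If a further step of this class is in question, the barrier in the conductor-like model of acetonitrile is estimated as the one in the gas phase plus 2.5 kcal/mol; that estimate has a margin of 1.3 kcal/mol, the span's greatest distance from the median; the margin is on the shift alone, not on how true the continuum model is; the margin of this class is larger than half of its median shift (1.3 kcal/mol against 2.5 kcal/mol): in eight of ten counted steps the barrier shifts the same way, by +1.2 kcal/mol at one end and +3.6 kcal/mol at the other. For the step at hand, 2.1 kcal/mol plus 2.5 kcal/mol gives 4.6 kcal/mol, the very value computed in the conductor-like model of acetonitrile, to the tenth; the barrier in the gas phase, left as it is, lies 2.5 kcal/mol from the value computed in the conductor-like model of acetonitrile. A basis as small as def2-SVP describes oxidised sulfur poorly. With the geometries unchanged, a better level, ωB97M-V/def2-TZVP, gives this step a gas-phase barrier of 13.8 kcal/mol.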